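`C[C:1](C)=[C:3](O)/[CH:8]=[CH:7]\O`

Which bonds between C1, C3, C7 and C8 have to be made and broken in `C[C:1](C)=[C:3](O)/[CH:8]=[CH:7]\O>>C[C:1]1(C)[C:3](O)=[CH:8][CH:7]1O`, and how far apart do two kinds of calculation place the barrier of the step? The steps of one class all share one pattern of changing bonds between the same elements; in this step a carbon-carbon bond forms, a carbon-carbon single bond becomes a double bond and two carbon-carbon double bonds become single bonds; the members are steps that start from one molecule, taken from a public data set and computed anew. In the steps of one class the same bonds change and the same ones share an atom; the members have at most 10 non-hydrogen atoms.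

The reactant `C[C:1](C)=[C:3](O)/[CH:8]=[CH:7]\O` is an open-chain diene whose backbone runs C1, C3, C8, C7. C1, at one end, carries two methyl groups and is doubly bonded to C3. C3 carries a hydroxyl group and is singly bonded to C8. C8 carries one hydrogen and is doubly bonded to C7, the other end of the diene, which carries one hydrogen and a hydroxyl group. The new bond joins the two ends: C1-C7 forms. C3-C1 drops to a single bond, C7-C8 drops to a single bond, and C3-C8 rises to a double bond. No bond breaks outright. The product `C[C:1]1(C)[C:3](O)=[CH:8][CH:7]1O` is a cyclobutene, its ring of four carbons new. In it C1 is a saturated carbon bearing the two methyl groups, C7 is a saturated carbon bearing a hydroxyl group and a hydrogen, and C3 and C8, the ends of the new double bond, bear a hydroxyl group and a hydrogen.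

Counted from the minimum at the reactant end of the path: electronic energies, gas phase, geometries from B3LYP-D3(BJ)/def2-SVP throughout. From M06-2X/def2-TZVP to ωB97M-V/def2-TZVP this step's barrier goes from 52.9 kcal/mol to 51.2 kcal/mol: by -1.7 kcal/mol. That move has a median of -1.5 kcal/mol in its class (388 steps computed alike) and runs from -1.9 kcal/mol to -1.1 kcal/mol in eight of ten: this step lies inside that span. What to allow for on a next step of this class computed alike: 0.4 kcal/mol around the barrier at M06-2X/def2-TZVP with the class's median added, as in eight of ten or more of these steps. This step itself: 52.9 kcal/mol at M06-2X/def2-TZVP against 51.2 kcal/mol at ωB97M-V/def2-TZVP, 1.7 kcal/mol apart; with the median added 51.4 kcal/mol, 0.2 kcal/mol apart: within the allowance. This step is itself among the 388 steps counted.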